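`CO[C:10]1=[C:3](C)[C@H:8]2[C:1](C(F)(F)F)=[CH:11][C@@H:6]1[C:5](=O)[O:7]2>>O=[C:5]=[O:7].CO[c:10]1[cH:6][cH:11][c:1](C(F)(F)F)[cH:8][c:3]1C`

`C[C:3]1=[C:10](C(F)(F)F)[C@H:6]2[C:5](=O)[O:7][C@@H:8]1[C:1](C(F)(F)F)=[CH:11]2>>O=[C:5]=[O:7].C[c:3]1[cH:8][c:1](C(F)(F)F)[cH:11][cH:6][c:10]1C(F)(F)F`

Read from left to right, both reactions drawn here are of one class: each is a retro-Diels-Alder loss of carbon dioxide from the bicyclic adduct of a 2-pyrone and an alkyne.

Both reactants share one skeleton, in which the bridgehead carbons C6 and C8 are joined by three two-atom bridges. The ester bridge runs from C6 through the carbonyl carbon C5 and the ring oxygen O7 to C8. A second bridge is the double bond C11-C1, with C11 on C6 and C1 on C8; C11 bears a hydrogen and C1 a trifluoromethyl group. The third is the double bond C10-C3, with C10 on C6 and C3 on C8; C3 bears a methyl group.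

In each reaction two bonds break, C6-C5 and C8-O7, and no bond forms between atoms that were unbonded. The ester bridge leaves as carbon dioxide: O7-C5 rises to a double bond, and C5 keeps its carbonyl oxygen. In the remaining ring of C1, C11, C6, C10, C3 and C8, the single bonds C6-C11, C6-C10, C1-C8 and C8-C3 gain double-bond character, and the ring becomes a benzene ring.

The one group that differs stands on C10: a methoxy group in the methoxy member, a trifluoromethyl group in the trifluoromethyl member. C10 is the end of neither breaking bond. It is bonded to C6, which loses a bond, and lies two bonds from C8, through C3. The benzene product carries a methyl group on C3 and a trifluoromethyl group on C1, plus the varied group on C10.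

For either member a barrier is the height above the reactant at its lowest located minimum; the kind of energy and the medium stay the same throughout: electronic energy, in the gas phase; both levels use one set of geometries, optimised at B3LYP-D3(BJ)/def2-SVP; a gap is called only where it is larger than 1.0 kcal/mol.

The barriers at B3LYP-D3(BJ)/def2-SVP are 11.7 kcal/mol for the methoxy member and 18.1 kcal/mol for the trifluoromethyl member; the gap is 6.4 kcal/mol, and the lower barrier is the methoxy member's.

At B3LYP-D3(BJ)/def2-TZVP the barrier is 10.1 kcal/mol for the methoxy member and 16.2 kcal/mol for the trifluoromethyl member; the methoxy member's is the lower by 6.1 kcal/mol.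

Set against B3LYP-D3(BJ)/def2-SVP, B3LYP-D3(BJ)/def2-TZVP moves the methoxy member's barrier by -1.6 kcal/mol and the trifluoromethyl member's by -1.9 kcal/mol; with its sign, as the trifluoromethyl member's barrier less the methoxy member's, the gap reads +6.4 kcal/mol and then +6.1 kcal/mol: a move of 0.3 kcal/mol.

For the 329 pairs counted in this class, which 247 reactions make up, by size, the median move is 1.6 kcal/mol for a barrier and 0.2 kcal/mol for a gap, and eight gaps of ten move by 0.3 kcal/mol or less; the order that is called at B3LYP-D3(BJ)/def2-SVP, in 129 pairs, stands at B3LYP-D3(BJ)/def2-TZVP in 111, is turned round in none and is too close to call in 18; this pair is one of those counted.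

With a further pair of the class in view, the estimate of the gap at B3LYP-D3(BJ)/def2-TZVP is the gap at B3LYP-D3(BJ)/def2-SVP, to within 0.3 kcal/mol in eight cases of ten; against a gap's 0.2 kcal/mol, a barrier's own median move is 1.6 kcal/mol: twice as much or more; what is counted is what the change of level does to a pair's gap, not the error of either level.

This pair's own move of the gap, 0.3 kcal/mol, lies within the 0.3 kcal/mol that covers eight cases of ten; and the order stands: the lower barrier is the methoxy member's at B3LYP-D3(BJ)/def2-SVP and at B3LYP-D3(BJ)/def2-TZVP.

How often such an estimate holds was counted on some computed cases of the class; for further cases it may hold less often.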